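Exam question: for the step `C[Si](C)(C)C/[N:9]=[CH:6]/[CH:5]=[N+:7]=[N-:1]>>C[Si](C)(C)C[n:9]1[cH:6][cH:5][n:7][n:1]1`, how high is the barrier, how long is the forming bond at the transition state, and where on the path does that transition state stand?

The forecaster could see the structures, the bonds that change, the level and the medium; it could see no number of the calculation. The drawing offers this much. N9 carries the trimethylsilylmethyl group and a double bond to C6. C6 is bonded to C5, and C5 carries N7 and the terminal N1 as a diazo group, with the positive formal charge on N7 and the negative one on N1. The new bond is N9-N1, so a ring closes through N9, C6, C5, N7 and N1. The product has a five-membered ring. As drawn, from left to right, this step is a ring closure of an alpha-diazoimine to a 1,2,3-triazole.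

The forecaster pictured a pericyclic closure of a conjugated dipole with all the electrons moving in a single cycle. It reasoned that no charged or radical intermediate would be needed. The forecaster expected the barrier to be set mainly by the cost of bending the chain into the ring geometry and of bending the diazo unit away from linearity. It also expected some cost from lost conjugation in the open chain. From these costs the forecaster inferred a figure for the barrier. The forecaster reasoned that the transition state should come early because the product would be so much more stable than the reactant and the reorganization would be a concerted shift of a delocalized pi system. The separation of N9 and N1 at that point should be long next to the bond in the ring.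

Now to the calculation, which locates a transition state with a single imaginary frequency of 187i cm-1. Along the path the bonds change in one stage.

The forming bond comes next. For the product the optimised structure has N9-N1 at 1.34 Å at the product end of the path. Turning to the transition state, the computed structure has N9-N1 at 2.29 Å at the transition state. The forecast of 2.05 Å for N9-N1 was 0.24 Å too short.

Energies come after the geometry. Energies are given in electronic energy at M06-2X/def2-TZVP//B3LYP-D3(BJ)/def2-SVP in the gas phase, unless something else is named, and a barrier is counted from the reactant at its lowest located minimum. The overall step comes with a reaction energy in electronic energy between the separate, relaxed molecules of the two sides at M06-2X/def2-TZVP//B3LYP-D3(BJ)/def2-SVP in the gas phase that comes to -25.9 kcal/mol. For the climb to the transition state, the barrier in electronic energy above the reactant at its lowest located minimum in the gas phase, always with the saddle point and the minima on both sides as optimised at B3LYP-D3(BJ)/def2-SVP, comes to 7.3 kcal/mol at B3LYP-D3(BJ)/def2-SVP, 8.3 kcal/mol at B3LYP/6-31G(d), 8.5 kcal/mol at PBE0-D3(BJ)/def2-TZVP, 9.2 kcal/mol at ωB97X-D/6-311+G(d,p) and 11.6 kcal/mol at M06-2X/def2-TZVP. The blind forecast of 13.0 kcal/mol for the barrier in electronic energy above the reactant at its lowest located minimum at M06-2X/def2-TZVP//B3LYP-D3(BJ)/def2-SVP in the gas phase was 1.4 kcal/mol too high, which counts as a hit.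

What remains is the electronic look of the transition state. The bond orders are of Wiberg's kind, in the IAO basis and the charges are IAO charges, at B3LYP-D3(BJ)/def2-SVP. The atoms that join start and arrive as follows: N9 pairs a charge of -0.30 e on N9 at the reactant end of the path with a charge of -0.26 e on N9 at the transition state. In the same way, N1 pairs a charge of -0.09 e on N1 at the reactant end of the path with a charge of -0.07 e on N1 at the transition state. Along the chain the calculation shows a C6-C5 bond order of 1.19, an N9-C6 bond order of 1.73 and an N7-N1 bond order of 2.20. The forming bond shows an N9-N1 bond order of 0.31, and N9-N1 has covered 20% of the way to its product bond order. On the position of the saddle point along the path: the blind forecast that the transition state would be early holds: the transition state is early.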